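The forecaster reasoned from `CC(O)[CH2:7]/[N:5]=[C:9](/N)[CH3:2]>>CC(O)/[CH:7]=[N:5]\[C-:9]=[NH2+].[CH4:2]` that the methyl carbon C2 would leave the amidine carbon C9 while capturing H7 from C7 on the other side of the imine nitrogen N5. It pictured a fragmentation in which all of this would happen at once.

What must change, going by the drawn structures? In the reactant, C9 carries the methyl group and an amino group and is doubly bonded to N5. N5 is joined to C7, and C7 carries H7 and the carbon that bears the hydroxyl group. C2-C9 breaks and C7-H7 breaks. C2-H7 forms, and that product is methane, `C`. C7-N5 rises to a double bond, N5-C9 drops to a single bond, and the bond from C9 to the amino nitrogen rises to a double bond. The other product, `CC(O)/[CH:7]=[N:5]\[C-:9]=[NH2+]`, is drawn with a formal negative charge on C9 and a formal positive charge on the nitrogen attached to it.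

How high would the barrier be? The forecaster judged a methyl carbanion to be a terrible leaving group. It reasoned that a carbanion on C9 would be a high-energy species even with the amino group turning into an iminium. It expected the product side to lie far above the reactant. It expected the hydroxyl-bearing carbon to offer no real assistance. It also expected the conjugated amidine to twist out of plane to bring C2 near H7. The forecaster argued that the cost of breaking a carbon-carbon bond would meet only partial compensation. The forecaster guessed a figure for the barrier from this.

Where along the path would the transition state lie? The forecaster reasoned that a strongly uphill step should have a transition state that resembles the products. It expected C2-C9 to be far along toward breaking. It expected C7-H7 to be lengthened, with the hydrogen on its way to C2. It guessed a length for each of these two bonds. The forecaster judged the transition state to be late.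

How high is the climb in the calculation? What follows is electronic energy at B3LYP-D3(BJ)/def2-SVP in the gas phase wherever nothing else is named, with each barrier counted from the minimum at the reactant end of the path. Between the two ends, the calculation arrives at a reaction energy in electronic energy between the minima at the two ends of the path at B3LYP-D3(BJ)/def2-SVP in the gas phase that comes to 41.9 kcal/mol. Over the saddle point it has a barrier of 90.7 kcal/mol in electronic energy above the minimum at the reactant end of the path at B3LYP-D3(BJ)/def2-SVP in the gas phase. The blind forecast of 78.0 kcal/mol for the barrier in electronic energy above the minimum at the reactant end of the path at B3LYP-D3(BJ)/def2-SVP in the gas phase came out 12.7 kcal/mol too low.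

What do the changing bonds look like at the saddle point? The optimised structures have C2-C9 at 1.51 Å at the reactant end of the path and C2-C9 at 2.39 Å at the transition state. The forecast of 2.30 Å for C2-C9 came out 0.09 Å too short, which counts as a hit.

The hydrogen is the next question. On its carbon, the computed path has C7-H7 at 1.11 Å at the reactant end of the path and C7-H7 at 1.37 Å at the transition state. The forecast of 1.45 Å for C7-H7 came out 0.08 Å too long, which counts as a hit. On the receiving side, the geometry shows C2-H7 at 1.42 Å and C2-H7 at 1.10 Å at the product end of the path.

Charges are IAO charges and bond orders are Wiberg bond orders in the IAO basis. On that footing, where does the charge sit? The methyl carbon has -0.42 e on C2 at the reactant end of the path and -0.54 e on C2 at the transition state. The amidine carbon has 0.28 e on C9 at the reactant end of the path and 0.15 e on C9 at the transition state. The hydrogen in transit has 0.10 e on H7 at the reactant end of the path and 0.13 e on H7 at the transition state.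

What remains is the look of the saddle point. Its structure carries a bond order of 0.49 for C2-H7, a bond order of 0.32 for C2-C9 and a bond order of 0.47 for C7-H7. Beside these stands a bond order of 1.20 for C7-N5. C2-C9 has covered 68% of the way to its product bond order, and C7-H7 has covered 50% of the way to its product bond order. C2-H7 has covered 51% of the way to its product bond order. At the transition state, C7-H7 is less advanced than C2-C9. The three forming and breaking bonds have made 56% of their change in bond order on average at the transition state, with a synchronicity of 0.89 at the transition state. Along the path the bonds change in one stage. The blind forecast that the transition state would be late does not hold: the transition state is central. With the geometries unchanged, a better level, ωB97M-V/def2-TZVP, gives this step a barrier of 98.0 kcal/mol and a reaction energy of +46.2 kcal/mol.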